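What becomes of each atom when this sulfine meets this ring alkene?

Let us read the groups at the reacting atoms straight off the drawing: `[CH2:2]=[S+:5][O-:7].FC(F)[C:6]1=[CH:1]CCC1>>FC(F)[C@:6]12CCC[C@H:1]1[CH2:2][S:5][O:7]2`. C6 carries a difluoromethyl group and a ring methylene, and C1 carries one hydrogen and a ring methylene. C2 is a methylene end, doubly bonded to S5. S5 bears a formal positive charge, and O7, bonded to it, bears a formal negative charge.

The step drawn here, read from left to right, is a 1,3-dipolar cycloaddition of a sulfine (a thiocarbonyl oxide) to an alkene. The group on the reacting carbon of the ring sits under the dipole's middle atom, and the ring that holds the reacting double bond points away from that atom.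

The left side holds two separate molecules: the sulfine and a five-membered carbon ring with one double bond. The right side holds one neutral molecule, built from two five-membered rings that share one bond. C2-C1 forms, joining the methylene end to the ring carbon that carries the hydrogen. O7-C6 forms, joining the oxygen to the ring carbon that carries the difluoromethyl group. The C1-C6 double bond drops to a single bond, and this is the bond the two rings share. C2-S5 drops to a single bond, and both formal charges are gone. The new ring runs from C1 through C2, S5 and O7 to C6, with sulfur and oxygen as neighbours. Both C1 and C6 are drawn as stereocentres in the product, and C6 has no hydrogen.

Reaction energies are differences between the separate, relaxed molecules of the two sides; the energies are electronic, in the gas phase; the geometries come from B3LYP-D3(BJ)/def2-SVP and stay the same at both levels. This step's reaction energy reads -42.4 kcal/mol at B3LYP/def2-SVP and -50.9 kcal/mol at B3LYP-D3(BJ)/def2-SVP: the reaction energy shifts by -8.5 kcal/mol. In this class, with 512 steps counted, shifts run from -11.6 kcal/mol to -7.4 kcal/mol in eight cases of ten, with a median of -9.6 kcal/mol; this step is not among those counted; it lies inside that span. For a further step in this class, the reaction energy at B3LYP-D3(BJ)/def2-SVP is estimated as the one at B3LYP/def2-SVP less 9.6 kcal/mol, usually to within 2.2 kcal/mol (how far the span above reaches from its median); the margin tells how well the one level can stand in for the other in this class, not how accurate either is. Worked on this step, -42.4 kcal/mol less 9.6 kcal/mol makes -52.0 kcal/mol, against -50.9 kcal/mol at B3LYP-D3(BJ)/def2-SVP, 1.1 kcal/mol away, inside the margin.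

How often such an estimate holds was counted on some computed cases of the class; for further cases it may hold less often.

The def2-SVP basis is too small for the bonds of oxidised sulfur. With the geometries unchanged, a better level, ωB97M-V/def2-TZVP, gives this step a reaction energy of -41.0 kcal/mol.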